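`CO[C:2]1=[CH:4][C:7](=O)[C@H:3]1CC#N>>CO/[C:2]([CH:4]=[C:7]=O)=[CH:3]\CC#N`

`CO[C:2]1=[CH:4][C:7](=O)[C@H:3]1Cl>>CO/[C:2]([CH:4]=[C:7]=O)=[CH:3]\Cl`

The two reactions drawn here belong to one class: read from left to right, each is an electrocyclic ring opening of a cyclobutenone to a vinylketene.

The cyanomethyl member and the chloro member share one ring of four carbon atoms, with C2 bonded to C4, C4 to C7, C7 to C3 and C3 to C2. In both, C2 and C4 are linked by a double bond, C2 carries a methoxy group, C4 carries one hydrogen, and C7 is the ring carbonyl carbon. C3 is the saturated ring carbon; it bears one hydrogen and one further group. The one bond that breaks is C7-C3, which opens the ring, and no bond forms between atoms that were unbonded. C7-C4 rises to a double bond, C2-C3 rises to a double bond, and C4-C2 drops to a single bond. The one group that is changed stands on C3: a cyanomethyl group in the cyanomethyl member, a chlorine atom in the chloro member. It sits directly on an atom that loses a bond: C3 is one end of the breaking C7-C3 bond. Each product is an open chain in which C7 is the central carbon of a ketene, joined to C4 and to the carbonyl oxygen, while C2 keeps the methoxy group and C3 keeps the varied group.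

The geometries come from B3LYP-D3(BJ)/def2-SVP for both levels; a gap is called only where it is larger than 1.0 kcal/mol; for either member a barrier is the height above the reactant at its lowest located minimum; the kind of energy and the medium stay the same throughout: electronic energy, in the gas phase. At B3LYP-D3(BJ)/def2-SVP, the cyanomethyl member has a barrier of 23.3 kcal/mol and the chloro member one of 22.1 kcal/mol; the chloro member's is the lower by 1.2 kcal/mol. At ωB97M-V/def2-TZVP the barrier is 26.7 kcal/mol for the cyanomethyl member and 25.5 kcal/mol for the chloro member, a gap of 1.2 kcal/mol with the chloro member as the lower. The barriers move by +3.4 kcal/mol for the cyanomethyl member and by +3.4 kcal/mol for the chloro member between B3LYP-D3(BJ)/def2-SVP and ωB97M-V/def2-TZVP; the gap, the chloro member's barrier less the cyanomethyl member's, stays at -1.2 kcal/mol: unchanged to the tenth. With 350 pairs of 307 reactions of this class counted, by size, the median move is 3.1 kcal/mol for a barrier and 0.5 kcal/mol for a gap, and eight gaps of ten move by 0.9 kcal/mol or less; where the gap is called at B3LYP-D3(BJ)/def2-SVP, in 237 pairs, the order holds at ωB97M-V/def2-TZVP in 192, turns in none and is too close to call in 45; this pair is among those counted. If a further pair of this class is in question, the gap at B3LYP-D3(BJ)/def2-SVP stands for the gap at ωB97M-V/def2-TZVP, give or take 0.9 kcal/mol in eight cases of ten; the barriers themselves move at least twice as far: 3.1 kcal/mol in the median against 0.5 kcal/mol; what is counted is what the change of level does to a pair's gap, not the error of either level. For this pair the gap's move is 0.0 kcal/mol: within the 0.9 kcal/mol that covers eight cases of ten; the pair's order holds: the chloro member has the lower barrier at B3LYP-D3(BJ)/def2-SVP and at ωB97M-V/def2-TZVP.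

How often such an estimate holds was counted on some computed cases of the class; for further cases it may hold less often.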